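At the reactant end of the path every bond stands as drawn on the left of this reaction: `CC[C:3]#[N+:7][CH2-:9].COC(=O)O[CH:2]=[CH2:1]>>CC[C:3]1=[N:7][CH2:9][CH2:1][C@@H:2]1OC(=O)OC`. The step drawn here, read from left to right, is a 1,3-dipolar cycloaddition of a nitrile ylide to an alkene. The left side holds two molecules. In the first, `CC[C:3]#[N+:7][CH2-:9]`, C3 carries the ethyl group and is joined by a triple bond to N7, which bears a formal positive charge. N7 in turn is bonded to C9, a methylene end with a formal negative charge. C3 and C9 are the two carbon ends of the three-atom unit around N7. In the second, `COC(=O)O[CH:2]=[CH2:1]`, C1 is the terminal methylene carbon of a double bond, and C2, the other carbon of that double bond, carries the oxygen of the methyl carbonate group. On the right stands `CC[C:3]1=[N:7][CH2:9][CH2:1][C@@H:2]1OC(=O)OC`. This drawn molecule contains a five-membered ring with one nitrogen atom in it, a carbon-nitrogen double bond, and the methyl carbonate group on a ring carbon.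

Atom by atom, the two sides differ by two new bonds: C3-C2 forms between the ethyl-bearing carbon and the oxygen-bearing carbon, and C9-C1 forms between the two methylene ends. C2-C1 drops to a single bond, and C3-N7 drops from a triple to a double bond. The ring then reads C3, N7, C9, C1, C2, and back to C3. What the structures leave open is how high the path climbs and where along it the transition state stands.

The setting, unless another is named: electronic energy, B3LYP-D3(BJ)/def2-SVP, the gas phase, with a barrier measured from the complex of the two partners. By bond order is meant the Wiberg bond order in the IAO basis, by charge the IAO charge. The distances to watch are C3-C2 and C9-C1. 1% into the stretch of the path in which the bonds change, the electronic energy at B3LYP-D3(BJ)/def2-SVP in the gas phase stands at 6.3 kcal/mol above the complex of the two partners; C3-C2 is 2.76 Å long (bond order 0.06), C9-C1 is 3.08 Å long (0.05).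

Where does the transition state lie along the stretch in which C3-C2 and C9-C1 change? The transition state is reached at 42% of the stretch of the path in which the bonds change. How high does it stand? The climb to it comes out as a 10.6 kcal/mol barrier in electronic energy above the complex of the two partners at B3LYP-D3(BJ)/def2-SVP in the gas phase. Beside it stands an 11.2 kcal/mol barrier in electronic energy above the complex of the two partners at ωB97M-V/def2-TZVP//B3LYP-D3(BJ)/def2-SVP in the gas phase. How far have the two forming bonds moved at that point? The two forming bonds have made 25% of their change in bond order at the transition state, on average: by that measure (under 40% early, over 60% late) it is early; where it lies on the way, in per cent of the stretch, is another measure.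

Beyond the transition state, attention returns to the same atoms, C3 and C2, C9 and C1. 49% into the stretch of the path in which the bonds change, the electronic energy at B3LYP-D3(BJ)/def2-SVP in the gas phase stands at 9.8 kcal/mol above the complex of the two partners; C3-C2 is 2.32 Å long (bond order 0.33), C9-C1 is 2.37 Å long (0.36). The path goes on beyond the point at 49% of that stretch: the energy there is still 72.5 kcal/mol above the minimum at the product end of the path. The calculation finds a -62.7 kcal/mol reaction energy in electronic energy between the minima at the two ends of the path at B3LYP-D3(BJ)/def2-SVP in the gas phase. For steps of this kind the more reliable ωB97M-V/def2-TZVP puts the reaction energy about 8 kcal/mol lower than B3LYP-D3(BJ)/def2-SVP does, which would make it about -71 kcal/mol for this step.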